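`Fc1ccccc1[C:9]#[N+:2][S-:3].c1csc([CH:5]=[CH2:8])n1`

The question is what exchanging the 2-fluorophenyl group on C9 for a propyl group does to the barrier of this nitrile sulfide cycloaddition and to its transition state.

The 2-fluorophenyl member is drawn as `Fc1ccccc1[C:9]#[N+:2][S-:3].c1csc([CH:5]=[CH2:8])n1>>Fc1ccccc1[C:9]1=[N:2][S:3][CH2:8][C@H:5]1c1nccs1`, and the propyl member as `CCC[C:9]#[N+:2][S-:3].c1csc([CH:5]=[CH2:8])n1>>CCC[C:9]1=[N:2][S:3][CH2:8][C@@H:5]1c1nccs1`. In both, C9 carries the varied group and is bonded to N2, and N2 is bonded to the terminal S3. The partner in both is `c1csc([CH:5]=[CH2:8])n1`, where C5 bears the thiazole ring and C8 is the methylene end. Two bonds form, C9-C5 and S3-C8, and the atoms C9, N2, S3, C8 and C5 end up in one ring. The varied group sits directly on C9, an atom that gains a bond. In one member C9 carries an aryl ring with fluorine on the carbon next to the point of attachment. In the other it carries a chain of three carbons.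

From the structures alone one would expect the propyl member to have the lower barrier. The forecaster reasoned that a propyl group would raise the occupied frontier orbital of the nitrile sulfide, and that this would strengthen its donation into the empty orbital of the alkene. The forecaster argued that the aryl ring would stabilise the free nitrile sulfide by conjugation, and that part of this would be given up as C9 changes hybridization. It also expected the ring to lower the occupied orbital and to weaken the same donation. The forecaster expected a clear separation between the two barriers, with the aryl case above the propyl case.

Unless something else is named, an energy here is an electronic energy at ωB97M-V/def2-TZVP on geometries from B3LYP-D3(BJ)/def2-SVP in the gas phase, and a barrier is counted from the separated molecules. The blind forecast that the propyl member would have the lower barrier holds: the barrier in electronic energy above the separated molecules at ωB97M-V/def2-TZVP//B3LYP-D3(BJ)/def2-SVP in the gas phase for the propyl member, 3.2 kcal/mol, is lower than that for the 2-fluorophenyl member, 4.3 kcal/mol. On the size of the gap, the blind forecast of 2.0 kcal/mol for the gap by which the propyl member would lie below the other, both barriers taken in electronic energy above the separated molecules at ωB97M-V/def2-TZVP//B3LYP-D3(BJ)/def2-SVP in the gas phase, came out 0.9 kcal/mol too large, which counts as a hit. Across the change on C9, the barrier in electronic energy above the separated molecules at ωB97M-V/def2-TZVP//B3LYP-D3(BJ)/def2-SVP in the gas phase of the propyl member lies 1.1 kcal/mol below that of the 2-fluorophenyl member.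

Next come the two transition states. The group stands on C9. The bonds to ask about are C9-C5, at that atom, and then S3-C8, at the other end of the reacting unit. Bond orders are Wiberg bond orders in the IAO basis, at B3LYP-D3(BJ)/def2-SVP. The two members are about the same in the C9-C5 distance, the S3-C8 distance, the share of its change in bond order that C9-C5 has made and the share of its change in bond order that S3-C8 has made, all at the transition state. The transition state is early in both members.

For the whole step, the reaction energy in electronic energy between the separate, relaxed molecules of the two sides at ωB97M-V/def2-TZVP//B3LYP-D3(BJ)/def2-SVP in the gas phase for the propyl member, -49.2 kcal/mol, is higher than that for the 2-fluorophenyl member, -50.6 kcal/mol. Finally, the barrier in electronic energy above the separated molecules at B3LYP-D3(BJ)/def2-SVP in the gas phase for the propyl member, -1.7 kcal/mol, is lower than that for the 2-fluorophenyl member, 0.5 kcal/mol.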